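Start with what you can read off the drawing. Here is the whole step: `CC(C)(N)C1C[CH:7]=[CH:3]1.O=[CH2:6]>>CC(C)(N)C1C[CH:7]([CH:6]=O)[CH2:3]1`. The first molecule, `CC(C)(N)C1C[CH:7]=[CH:3]1`, is a four-membered ring with one double bond, C7-C3. Which groups sit next to those two atoms? C3 neighbours the ring carbon that bears the substituent, a carbon with two methyl groups and an amino group. C7 neighbours the methylene group of the ring. The second molecule is formaldehyde, `O=[CH2:6]`, and its carbon C6 carries the hydrogen H6.

What has to change to reach `CC(C)(N)C1C[CH:7]([CH:6]=O)[CH2:3]1`? The product has a formyl group on C7 and the former H6 on C3. So C6-H6 breaks, C3-H6 forms, C7-C6 forms, and C7-C3 drops to a single bond. At the saddle point, C3, C7, C6 and H6 form a ring of four atoms.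

Where was that saddle point found? It and the minima on both sides were optimised at B3LYP-D3(BJ)/def2-SVP, and every other level here is a single point on those geometries. That leaves you with two open questions. How far does the barrier of this step differ from one level to the next, and in which direction?

Before you meet an energy, take the convention: barriers are counted from the separated molecules; unless something else is named they are given in electronic energy, in the gas phase, at B3LYP-D3(BJ)/def2-SVP.

Now the shifts, one level at a time, each starting from the geometry's own level. Begin with the level whose name stands closest to that one. What happens to the barrier there? Set against B3LYP-D3(BJ)/def2-SVP, B3LYP/def2-SVP//B3LYP-D3(BJ)/def2-SVP raises the barrier, counted from the separated molecules, by 3.8 kcal/mol, both in electronic energy in the gas phase.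

Next, leave that basis set behind and bring in another functional. What does this change do? Set against B3LYP-D3(BJ)/def2-SVP, M06-2X/def2-TZVP//B3LYP-D3(BJ)/def2-SVP raises the barrier, counted from the separated molecules, by 2.3 kcal/mol, both in electronic energy in the gas phase.

The last level keeps this new basis set and brings in one more functional. And here? Set against B3LYP-D3(BJ)/def2-SVP, ωB97M-V/def2-TZVP//B3LYP-D3(BJ)/def2-SVP raises the barrier, counted from the separated molecules, by 2.4 kcal/mol, both in electronic energy in the gas phase.

You have the shifts, so turn to the barriers themselves, taken in the same order after the geometry's own level. How high is this one saddle point at each level? With the saddle point and the minima on both sides kept as optimised at B3LYP-D3(BJ)/def2-SVP, the barrier in electronic energy above the separated molecules in the gas phase comes to 41.7 kcal/mol at B3LYP-D3(BJ)/def2-SVP, 45.5 kcal/mol at B3LYP/def2-SVP, 44.0 kcal/mol at M06-2X/def2-TZVP and 44.1 kcal/mol at ωB97M-V/def2-TZVP.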